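`O=[C:4]1[O:7][C@@H:11]2[CH:9]=[CH:2][C@@:3]1(C(F)(F)F)[CH:6]=[C:5]2Br>>O=[C:4]=[O:7].FC(F)(F)[c:3]1[cH:2][cH:9][cH:11][c:5](Br)[cH:6]1`

`C[Si](C)(C)[C@:3]12[CH:2]=[CH:9][C@H:11]([O:7][C:4]1=O)[C:5](Br)=[CH:6]2>>C[Si](C)(C)[c:3]1[cH:2][cH:9][cH:11][c:5](Br)[cH:6]1.O=[C:4]=[O:7]`

The pair shown is made of two reactions of a single class: from left to right as drawn, a retro-Diels-Alder loss of carbon dioxide from the bicyclic adduct of a 2-pyrone and an alkyne each time.

The single change between the two structures is the group on C3: a trifluoromethyl group in the trifluoromethyl member, a trimethylsilyl group in the trimethylsilyl member. The left-hand side of each reaction is one molecule, the bicyclic adduct, with C3 and C11 as its bridgehead atoms. Three bridges join them: C4 and O7, with C4 also carrying the carbonyl oxygen; C2 and C9; and C6 and C5, with bromine on C5. The right-hand side is two molecules, carbon dioxide and a brominated benzene that bears the changed group. Two bonds break in both members, C3-C4 and C11-O7, and these are the links between the C4 and O7 bridge and the carbon ring. No pair of atoms that stands apart on the left-hand side is bonded on the right-hand side. O7-C4 rises to a double bond. C2-C9 and C6-C5 are drawn double on the left-hand side, and C3-C2, C3-C6, C9-C11 and C11-C5 single; on the right-hand side all six are bonds of one benzene ring. The changed group sits directly on C3 on both sides: on the left-hand side on a bridgehead atom at one end of C3-C4, on the right-hand side on a ring atom of the benzene.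

A reaction energy is, for both members, the difference between the separate, relaxed molecules of the two sides, left-hand side subtracted from right-hand side; the four numbers rest on the structures optimised at B3LYP-D3(BJ)/def2-SVP; which member has the lower, that is the more negative, reaction energy is said only for differences above 1.0 kcal/mol; what is compared throughout is the electronic reaction energy in the gas phase.

At B3LYP-D3(BJ)/def2-SVP the trifluoromethyl member shows a reaction energy of -50.7 kcal/mol, the trimethylsilyl member one of -47.9 kcal/mol, so that the trifluoromethyl member lies 2.8 kcal/mol lower.

The reaction energies at ωB97M-V/def2-TZVP are -47.3 kcal/mol (the trifluoromethyl member) and -44.5 kcal/mol (the trimethylsilyl member); the difference comes to 2.8 kcal/mol, and the lower value belongs to the trifluoromethyl member.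

On paper, the trimethylsilyl member's reaction forwards and the trifluoromethyl member's backwards add up to an exchange, whose energy is the trimethylsilyl member's reaction energy less the trifluoromethyl member's.

The step from B3LYP-D3(BJ)/def2-SVP to ωB97M-V/def2-TZVP changes the reaction energy of the trifluoromethyl member by +3.4 kcal/mol and that of the trimethylsilyl member by +3.4 kcal/mol: the difference stays at +2.8 kcal/mol, the same to the tenth.

Within the class (326 counted pairs from 245 reactions), by size, reaction energies shift by 3.7 kcal/mol in the median and differences change by 0.3 kcal/mol; eight in ten differences change by no more than 0.6 kcal/mol; a lower member can be named at B3LYP-D3(BJ)/def2-SVP in 247 pairs: at ωB97M-V/def2-TZVP the same member is lower in 227, the other in none, and the call is too close in 20; this pair is part of that count.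

For one more pair from the class, no correction is applied: the difference at B3LYP-D3(BJ)/def2-SVP is taken over at ωB97M-V/def2-TZVP, and eight times out of ten that misses by 0.6 kcal/mol or less; the ranking is kept in 227 of 247 ranked pairs; for a single reaction energy the median shift is 3.7 kcal/mol, two times the difference's 0.3 kcal/mol or more; the accuracy of either level is not what these counts test.

The rule holds exactly here: the difference is the same to the tenth at both settings; the ranking is the same both times: the trifluoromethyl member lies lower at B3LYP-D3(BJ)/def2-SVP and at ωB97M-V/def2-TZVP.

How often such an estimate holds was counted on some computed cases of the class; for further cases it may hold less often.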